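The bonds that have to be broken in `O=[C:2]1[C@@H:1]2[CH:4]=[C:8](c3ccccc3)[C@H:10]([O:3]1)[CH:6]=[C:9]2C(F)F>>O=[C:2]=[O:3].FC(F)[c:9]1[cH:1][cH:4][c:8](-c2ccccc2)[cH:10][cH:6]1` are C1-C2 and C10-O3. The step drawn here, read from left to right, is a retro-Diels-Alder loss of carbon dioxide from the bicyclic adduct of a 2-pyrone and an alkyne. The reactant `O=[C:2]1[O:3][C@@H:10]2[CH:6]=[C:9](C(F)F)[C@H:1]1[CH:4]=[C:8]2c1ccccc1` is a bicyclic lactone. Its two bridgehead carbons, C1 and C10, each carry one hydrogen, and three bridges of two atoms join them. One bridge consists of C4 and C8, linked by a double bond. A second consists of C9 and C6, also linked by a double bond. The third is the lactone unit of C2 and O3: C2 bears the carbonyl oxygen and is bonded to C1, and O3 is bonded to C10. Any two of the bridges close a six-membered ring with the bridgeheads, and the all-carbon ring among these runs C1, C4, C8, C10, C6, C9. The phenyl group stands on C8, which is bonded directly to C10. The difluoromethyl group stands on C9, which is bonded directly to C1. C4 and C6 each carry one hydrogen. C1 therefore has a hydrogen-bearing carbon, C4, on one side and the carbon with the difluoromethyl group on the other, while C10 has the carbon with the phenyl group on one side and a hydrogen-bearing carbon, C6, on the other. Between atoms that start out unbonded, no bond has to be made. Breaking C1-C2 and C10-O3 releases the bridge of C2 and O3, with its carbonyl oxygen, as carbon dioxide, `O=[C:2]=[O:3]`, in which O3-C2 rises to a double bond. The six carbons of the all-carbon ring stay bonded to one another and become the benzene ring of `FC(F)[c:9]1[cH:1][cH:4][c:8](-c2ccccc2)[cH:10][cH:6]1`. C4-C8 and C9-C6, drawn double in the reactant, become bonds of that benzene ring, and C1-C4, C1-C9, C8-C10 and C10-C6, drawn single in the reactant, gain double-bond character. The phenyl group stays on C8 and the difluoromethyl group on C9, and these two carbons stand para to each other in the product, with C1, C4, C10 and C6 each carrying one hydrogen. Energies are electronic, at B3LYP-D3(BJ)/def2-SVP in the gas phase, counted from the minimum at the reactant end of the path; how far a bond has come means the share made of its change in Wiberg bond order between the path's two ends. 15.3 kcal/mol up to the saddle point, -52.4 kcal/mol from end to end of the path. The saddle point in numbers: C1-C2 1.74 Å (bond order 0.65) and C10-O3 1.93 Å (bond order 0.45). 39%: so far, on the mean, the two breaking bonds have come at the saddle point; over 372 steps of the class, computed alike, the median is 39%, and the middle eight tenths run from 36% to 41%: this step lies inside that span. Halved at the median of their reaction energies, -53.4 kcal/mol, these steps show a median of 39% at the saddle points of the more downhill half and of 39% in the other half: within a point of each other: in this class the two halves do not part; this step is of the less downhill half. Over 167 classes computed alike the classes' saddle points lie at a median of 26% in the most downhill third of the classes, by their median reaction energies (-107.9 kcal/mol to -35.0 kcal/mol), of 39% in the middle third and of 51% in the third at the uphill end (-7.8 kcal/mol to +38.4 kcal/mol); this step's class, at -53.4 kcal/mol, stands in the first third; for related steps textbooks know this direction, the more downhill the earlier the saddle point, as the Hammond postulate. Of every 100 steps of this step's class 0 have the bond in C1-C2's place further along at the saddle point, 83 the one in C10-O3's place, and in 17 the two are level or no call can be made; in this step C10-O3 is the further along. Within 3 points of the median of this step's class: there lie eight of ten or more of its steps, and so much a next step of the class has to allow for.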